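I begin with the bonds, and the drawing I work from is `COC(=O)[C:8](C#N)=[N+:4]=[N-:7].C/[N:6]=[CH:3]/CC(F)(F)F>>COC(=O)[C@:8]1(C#N)[N:4]=[N:7][N:6](C)[C@H:3]1CC(F)(F)F`. C8-C3 has to form. N7-N6 has to form. C8-N4 drops to a single bond. C3-N6 drops to a single bond. Now I read the partners. C8 carries the ester group and the cyano group, and a chain runs from it through N4 to N7. In the other molecule, N6 carries a methyl group and C3 carries a methylene group joined to a trifluoromethyl group. The two ends of the chain meet the two ends of the imine double bond, so a ring of five atoms closes: C8, N4, N7, N6 and C3.

As drawn, from left to right, this step is a 1,3-dipolar cycloaddition of a diazo compound to an imine.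

So what do I need to know? How high is the saddle point? In which kind of energy do I quote it? From where do I count it? I fix the convention now: unless the sentence names something else, read every energy as electronic energy at ωB97M-V/def2-TZVP on geometries from B3LYP-D3(BJ)/def2-SVP in the gas phase and every barrier as measured from the separated molecules. The calculation gives a 26.2 kcal/mol barrier in electronic energy above the separated molecules at ωB97M-V/def2-TZVP//B3LYP-D3(BJ)/def2-SVP in the gas phase.

I go on to the next kind of energy, with zero-point energy included. That step has a 27.2 kcal/mol barrier in electronic energy with zero-point energy above the separated molecules at ωB97M-V/def2-TZVP//B3LYP-D3(BJ)/def2-SVP in the gas phase. Enthalpy comes next, and I write down a 26.7 kcal/mol barrier in enthalpy above the separated molecules at ωB97M-V/def2-TZVP//B3LYP-D3(BJ)/def2-SVP in the gas phase. Then free energy, where I arrive at a 40.6 kcal/mol barrier in free energy (harmonic, 1 atm) above the separated molecules at ωB97M-V/def2-TZVP//B3LYP-D3(BJ)/def2-SVP in the gas phase.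

What about the soft vibrations? The treatment of low modes after Grimme gives each vibration an entropy between that of a harmonic oscillator and that of a free rotor, closer to the rotor the softer the vibration, while zero-point energy and enthalpy stay harmonic. With it I have a 41.7 kcal/mol barrier in free energy (low modes after Grimme, 1 atm) above the separated molecules at ωB97M-V/def2-TZVP//B3LYP-D3(BJ)/def2-SVP in the gas phase.

The standard state is my last switch. I note a 38.7 kcal/mol barrier in free energy (harmonic, 1 M) above the separated molecules at ωB97M-V/def2-TZVP//B3LYP-D3(BJ)/def2-SVP in the gas phase. Its partner entry is a 39.8 kcal/mol barrier in free energy (low modes after Grimme, 1 M) above the separated molecules at ωB97M-V/def2-TZVP//B3LYP-D3(BJ)/def2-SVP in the gas phase.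

Now the starting point. Two molecules can be counted apart, or as the complex they form. I take the complex as my zero, and the saddle point stands at a 33.2 kcal/mol barrier in electronic energy above the complex of the two partners at ωB97M-V/def2-TZVP//B3LYP-D3(BJ)/def2-SVP in the gas phase. The same zero carries a 36.6 kcal/mol barrier in free energy (harmonic, 1 atm) above the complex of the two partners at ωB97M-V/def2-TZVP//B3LYP-D3(BJ)/def2-SVP in the gas phase.

How far apart do the two zeros lie at the geometry level? Counted from the complex of the two partners the barrier in electronic energy at B3LYP-D3(BJ)/def2-SVP in the gas phase is 9.6 kcal/mol higher than counted from the separated molecules. The depth of the complex is no sharp number here: in a double-zeta basis close partners borrow each other's basis functions, and that lowers both the complex and the transition state by a few kcal/mol against the separated molecules.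

Where does the step lead? It ends with a reaction energy of -9.9 kcal/mol in electronic energy between the minima at the two ends of the path at ωB97M-V/def2-TZVP//B3LYP-D3(BJ)/def2-SVP in the gas phase. It also has a reaction energy of -6.6 kcal/mol in electronic energy between the minima at the two ends of the path at B3LYP-D3(BJ)/def2-SVP in the gas phase.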